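`C[S@@:4]([CH2:8][C:5](Cl)=[CH2:3])=[N:1]C(=O)c1ccc(C(F)(F)F)cc1`

Notes to self on what "the barrier" means, worked through on one sulfur compound. S4 carries a methyl group, the methylene C8 and a double bond to N1. C8 is joined to C5, and C5 bears the chlorine and a double bond to the terminal methylene C3. N1 carries a carbonyl group attached to a benzene ring, with a trifluoromethyl group para to that carbonyl. The step as drawn: `C[S@@:4]([CH2:8][C:5](Cl)=[CH2:3])=[N:1]C(=O)c1ccc(C(F)(F)F)cc1>>C[S:4][N:1](C(=O)c1ccc(C(F)(F)F)cc1)[CH2:3][C:5](Cl)=[CH2:8]`.

The step drawn here, read from left to right, is a [2,3] rearrangement of an allyl sulfilimine to an N-allyl sulfenamide.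

Comparing the two sides: C3-N1 forms, C8-S4 breaks, C5-C8 rises to a double bond, and C3-C5 and S4-N1 each drop to a single bond. How high is the saddle point between these two structures? Does the number move when the kind of energy changes? From which zero is it counted? Where does the step lead?

Unless the sentence names something else, read every energy as electronic energy at ωB97M-V/def2-TZVP on geometries from B3LYP-D3(BJ)/def2-SVP in the gas phase and every barrier as measured from the reactant at its lowest located minimum.

Start with the bare electronic energy: in the calculation, the step has a barrier that comes to 28.2 kcal/mol above the reactant at its lowest located minimum, in electronic energy at ωB97M-V/def2-TZVP//B3LYP-D3(BJ)/def2-SVP in the gas phase. The next rung adds zero-point energy, and there the step has a barrier that comes to 26.9 kcal/mol above the reactant at its lowest located minimum, in electronic energy with zero-point energy at ωB97M-V/def2-TZVP//B3LYP-D3(BJ)/def2-SVP in the gas phase. Enthalpy comes next, as a barrier that comes to 26.7 kcal/mol above the reactant at its lowest located minimum, in enthalpy at ωB97M-V/def2-TZVP//B3LYP-D3(BJ)/def2-SVP in the gas phase. The first free-energy entry is a barrier that comes to 26.3 kcal/mol above the reactant at its lowest located minimum, in free energy (harmonic, 1 atm) at ωB97M-V/def2-TZVP//B3LYP-D3(BJ)/def2-SVP in the gas phase. Written as a shift, going from electronic energy to free energy (harmonic, 1 atm) at B3LYP-D3(BJ)/def2-SVP in the gas phase lowers the barrier, counted from the reactant at its lowest located minimum, by 1.9 kcal/mol. Changing the treatment of the low modes brings a barrier that comes to 26.6 kcal/mol above the reactant at its lowest located minimum, in free energy (low modes after Grimme, 1 atm) at ωB97M-V/def2-TZVP//B3LYP-D3(BJ)/def2-SVP in the gas phase. Written the same way, going from electronic energy to free energy (low modes after Grimme, 1 atm) at B3LYP-D3(BJ)/def2-SVP in the gas phase lowers the barrier, counted from the reactant at its lowest located minimum, by 1.6 kcal/mol.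

Now the standard state. The standard state of a dissolved species is the reference concentration at which its free energy is counted. With the harmonic treatment, that change of reference brings a barrier that comes to 26.3 kcal/mol above the reactant at its lowest located minimum, in free energy (harmonic, 1 M) at ωB97M-V/def2-TZVP//B3LYP-D3(BJ)/def2-SVP in the gas phase. With the Grimme treatment, it brings a barrier that comes to 26.6 kcal/mol above the reactant at its lowest located minimum, in free energy (low modes after Grimme, 1 M) at ωB97M-V/def2-TZVP//B3LYP-D3(BJ)/def2-SVP in the gas phase.

Then the zero. Only one molecule enters the step as drawn, so there are no two partners to separate. The minimum at the reactant end of the path is a starting point of its own. Counted from there, the step has a barrier that comes to 28.0 kcal/mol above the minimum at the reactant end of the path, in electronic energy at ωB97M-V/def2-TZVP//B3LYP-D3(BJ)/def2-SVP in the gas phase.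

Last question: where does the step lead?

The step has a reaction energy of -12.8 kcal/mol between the minima at the two ends of the path, in electronic energy at ωB97M-V/def2-TZVP//B3LYP-D3(BJ)/def2-SVP in the gas phase.

The same path has a reaction energy of -19.6 kcal/mol between the minima at the two ends of the path, in electronic energy at B3LYP-D3(BJ)/def2-SVP in the gas phase.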